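Start from the drawings, and take nothing on trust: `C[CH2:1][CH2:3][CH:5](N)[CH:11]=O>>N[CH:5]=[CH2:3].C[CH2:1][CH:11]=O` is the first reaction, and `OC[C@H]1C[C@H:10]1[OH:12]>>[H][H].OC[C@H]1C[C:10]1=[O:12]` is the second reaction.

The first reaction begins from a single molecule, an unbranched chain of five carbons. Read from the left of the drawing, a methyl group sits on C1, C1 is joined to C3, C3 to C5, and C5 to C11. Two groups give the chain its character: C5 carries an amino group, and C11 is the carbon of a formyl group at the end of the chain. An amino aldehyde, then, with the amino group on the carbon next to the formyl carbon. Now the right side of the arrow. Two molecules stand there. One is a two-carbon alkene with C5 and C3 as its carbons and the amino group still on C5. The other is propanal, in which the methyl group, C1 and the formyl carbon C11 make up a chain of three carbons. Count the heavy atoms and all seven come back: five carbons, one nitrogen, one oxygen. Count the hydrogens too, atom by atom: C1 and C3 have two each on both sides of the arrow, C5 and C11 have one each, and the methyl group and the amino group keep theirs. So nothing in this reaction moves a hydrogen.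

Which bonds, then, must change? The formyl carbon has a new neighbour: C1-C11 forms. It parts from its old neighbour: C5-C11 breaks. C3-C1 breaks as well, and the chain falls into two. C5-C3, a single bond on the left of the arrow, rises to a double bond. The formyl group travels whole from C5 to C1, its double bond to oxygen untouched, and the amino group keeps its bond to C5 on both sides. What is there at the end that was not there at the start? A double bond between C5 and C3 with an amino group on it, and a bond from the methylene carbon C1 to a formyl carbon. C1, C3, C5 and C11 are the reacting atoms; at the transition state they form a ring of four atoms, and all four changes belong to the same step. The level is ωB97M-V/def2-TZVP on geometries from B3LYP-D3(BJ)/def2-SVP in the gas phase throughout; each barrier is counted from the minimum at the reactant end of the path. A frequency calculation at B3LYP-D3(BJ)/def2-SVP gives the zero-point and thermal terms; the temperature is 298.15 K. For the first reaction, in kcal/mol: 91.2 in electronic energy, 88.1 with zero-point energy, 88.2 as an enthalpy, 88.6 as a free energy (harmonic, 1 atm), 88.2 as a free energy (low modes after Grimme, 1 M).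

The second reaction also begins from a single molecule, a different one. Its core is a three-membered ring of carbon atoms: C10, an unlabelled methylene carbon, and an unlabelled carbon that carries a hydroxymethyl group. C10 carries two further substituents, the hydrogen H10 and the oxygen O12, and O12 in turn carries the hydrogen H12, which makes it a hydroxyl group. The molecule bears two hydroxyl groups, then: one directly on the ring, at C10, and one at the end of the hydroxymethyl arm. The drawing also gives a defined configuration at two ring carbons. On the right side of the arrow stand a hydrogen molecule, made of H10 and H12, and the ring again, all three ring carbons in place, with C10 now a ketone carbon doubly bonded to O12. A ketone in a three-membered ring is a cyclopropanone, and this one keeps its hydroxymethyl arm. C10 has no hydrogen left, so the configuration drawn there is gone; the one at the carbon with the hydroxymethyl arm is still drawn.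

Which bonds change here? H10-H12 forms, between two hydrogens that start on different heavy atoms. C10-H10 breaks, and O12-H12 breaks. C10-O12, a single bond on the left of the arrow, rises to a double bond. The two ring bonds at C10 are drawn on both sides of the arrow, and the hydroxyl group of the arm takes no part. What is new at the end? A free hydrogen molecule and a carbonyl group on the ring. C10, O12, H12 and H10 are the reacting atoms, and at the transition state they form a ring of four atoms. From electronic energy to free energy, the second reaction's barrier in kcal/mol reads 95.8 (electronic energy), 89.7 (zero-point energy added), 89.5 (enthalpy), 89.9 (free energy, harmonic, 1 atm), 89.8 (free energy, low modes after Grimme, 1 M).

Lay the two drawings next to each other and count. Each has one bond that forms, two that break and one that rises to a double bond. In each, one molecule goes in and two come out. The likeness stops at that bookkeeping. In the first reaction all four reacting atoms are carbons, and every bond that forms or breaks joins carbon to carbon. In the second reaction the reacting atoms are a carbon, an oxygen and two hydrogens, and the bond that forms joins hydrogen to hydrogen. The first reaction cuts its carbon chain in two; the second reaction leaves its carbon skeleton whole and sheds a hydrogen molecule. Counted off the drawings, the starting molecule of the first reaction has eleven bonds to hydrogen, and none of them changes; the starting molecule of the second reaction has eight, and two of them break. Nitrogen appears in the first drawing alone, and the second starting molecule has two oxygens where the first has one. A move of the standard state from 1 atm to 1 M changes neither free-energy barrier: one species goes in and one saddle point comes out in each reaction. What is left of the last step once the standard state is set aside, about -0.4 in the first reaction and about 0.0 kcal/mol in the second, is the low modes' treatment after Grimme.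

Back at the two drawings, with the reacting atoms of each counted off, in the second reaction a hydrogen is among the atoms whose bonds form or break, in the first reaction none is; both start from one molecule and end as more than one; the two are paired because their electronic barriers lie within 5.0 kcal/mol, their heavy atoms within three, they share no molecule and are not of one class. The second reaction's barrier is the higher in both: by 4.6 kcal/mol in electronic energy and by 1.6 kcal/mol in free energy (low modes after Grimme, 1 M), a gap narrower by 3.0 kcal/mol. Step by step, the first reaction's barrier less the second's changes by +3.0 with zero-point energy, by +0.3 on the way to enthalpy, by 0.0 on the way to free energy and by -0.3 kcal/mol in the last step: together +3.0 kcal/mol, from -4.6 kcal/mol in electronic energy to -1.6 kcal/mol in free energy (low modes after Grimme, 1 M); a plus raises the first reaction's barrier against the second's. No other step moves the gap as far as zero-point energy does; among pairs of this kind (a hydrogen at the changing bonds in one reaction alone; both from one molecule to more than one) drawn as this one is, computed alike, in which one step leads at all, it is that step in 81 of every 100. With zero-point energy the second reaction's barrier changes by -6.1 and the first reaction's by -3.1 kcal/mol: the lower step, by 3.0 kcal/mol, is the second reaction's. C10-H10 is the bond that breaks at the ring carbon of the second reaction, on the same atom that carries O12 in the three-membered ring. Above 2,500 cm-1 the first reaction has eleven modes in the reactant and eleven at the saddle point, the second eight and six; in both the first count equals the number of bonds to hydrogen atoms; in the second reaction two bonds to hydrogen break, C10-H10 and O12-H12, and two such modes are missing at the saddle point; in the first reaction none breaks and none is missing. Taking the bonds to hydrogen in both drawings apart from everything else, of the two zero-point steps the modes above 2,500 cm-1 give +0.9 in the first reaction and -10.0 kcal/mol in the second, 10.9 kcal/mol apart, the lower in the second reaction; all other modes together give -4.0 in the first and +3.9 kcal/mol in the second. For this pair, an amino aldehyde that passes its formyl carbon along a chain and a ring alcohol that gives off a hydrogen molecule, as in 82 of 100 pairs of this kind, the reaction with a hydrogen among the atoms whose bonds form or break has the lower zero-point step; this share is counted over all pairs of the kind, and asks only which zero-point step is the lower. The modes above 2,500 cm-1 are the stretches of the bonds to hydrogen; in the second reaction the two bonds to hydrogen that break have no such stretch at the saddle point, and these stretches' zero-point energy comes off the barrier; all other modes together take back 7.9 kcal/mol of the 10.9 kcal/mol that the modes above 2,500 cm-1 put between the two zero-point steps.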